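`C1CC([S@:4](=[O:7])[S:2][CH:6]2CCCC2)C1`

Five atoms make up the ring in which the bonds change: C6, S2, S4, O7 and H6. The reaction as drawn is `C1CC([S@:4](=[O:7])[S:2][CH:6]2CCCC2)C1>>C1CC([S:4][OH:7])C1.C1CC[C:6](=[S:2])C1`. On the left, S4 carries O7, drawn with a double bond, a cyclobutyl group and S2. S2 links S4 to C6, a carbon of the cyclopentane ring, and C6 bears H6. On the right, `[OH:7][S:4]C1CCC1` has the former H6 bonded to O7 and O7 bonded to S4, and S4 keeps the cyclobutyl group. Beside it, `[S:2]=[C:6]1CCCC1` has S2 drawn double to C6. C6 and S2 end in one product, and S4, O7 and H6 in the other. Comparing the two sides, H6-O7 forms, H6-C6 breaks and S2-S4 breaks. C6-S2 rises to a double bond and S4-O7 drops to a single bond. As drawn, from left to right, this step is a syn elimination of a thiosulfinate over five centres, giving a thiocarbonyl compound and a sulfenic acid.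

The drawing leaves open where the transition state lies, how high it stands and how the three bonds keep time with each other. Two conventions hold for all that comes. Bond orders are Wiberg bond orders in the IAO basis. Unless something else is named, barriers are counted from the minimum at the reactant end of the path and given in electronic energy, in the gas phase, at B3LYP-D3(BJ)/def2-SVP. Where does the transition state lie? The transition state is reached at 44% of the stretch of the path in which the bonds change. Early or late is judged here by the bond orders: on average the three forming and breaking bonds have come 50% of their way at the transition state (early under 40%, late over 60%), which makes it central; the place on the way, in per cent of the stretch, is a second measure. Now to H6 and S2-S4: 44% of the way along the stretch of the path in which the bonds change, the electronic energy at B3LYP-D3(BJ)/def2-SVP in the gas phase lies 15.6 kcal/mol above the minimum at the reactant end of the path; H6-O7 measures 1.23 Å (bond order 0.45), H6-C6 measures 1.35 Å (0.43), S2-S4 measures 2.61 Å (0.39).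

How high is the climb to that point? It comes out as a barrier of 15.6 kcal/mol above the minimum at the reactant end of the path, in electronic energy at B3LYP-D3(BJ)/def2-SVP in the gas phase. Beside it stands a barrier of 26.9 kcal/mol above the minimum at the reactant end of the path, in electronic energy at ωB97M-V/def2-TZVP//B3LYP-D3(BJ)/def2-SVP in the gas phase.

The next question concerns H6, the one atom shared by H6-C6 and H6-O7. Do H6-C6 and H6-O7 change together, or one after the other? Along the path H6-C6 and H6-O7 change together, and H6-C6 and H6-O7 are about equally far along at the transition state.

S2-S4 is the bond between the two sulfur atoms. At what place on the stretch is S2-S4 half changed? S2-S4 is half changed at 44% of the stretch of the path in which the bonds change. The path has a single stage.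

H6-O7, H6-C6 and S2-S4 remain the bonds to look at. Next comes a second point for the same bonds: 76% of the way along the stretch of the path in which the bonds change, the electronic energy at B3LYP-D3(BJ)/def2-SVP in the gas phase lies 5.7 kcal/mol above the minimum at the reactant end of the path; H6-O7 measures 0.99 Å (bond order 0.80), H6-C6 measures 1.94 Å (0.06), S2-S4 measures 2.86 Å (0.13). The path goes on beyond the point at 76% of that stretch: the energy there is still 5.4 kcal/mol above the minimum at the product end of the path. The calculation gives a reaction energy of 0.3 kcal/mol between the minima at the two ends of the path, in electronic energy at B3LYP-D3(BJ)/def2-SVP in the gas phase.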